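Start with the drawing: `C1CO[B:1]([CH2:8][C:9]#[CH:4])O1.CCOC[CH:5]=[O:7]>>CCOC[C@H:5]([CH:4]=[C:9]=[CH2:8])[O:7][B:1]1OCCO1`. Partner A is `[CH:4]#[C:9][CH2:8][B:1]1OCCO1`, which bears B1, C4, C8 and C9, and partner B is `CCOC[CH:5]=[O:7]`, which bears C5 and O7. In partner A, B1 sits in a ring of five atoms, held by two ring oxygens, and it carries the methylene carbon C8. C8 is joined to C9, and a triple bond links C9 to the end carbon C4, which carries one hydrogen. In partner B, the aldehyde carbon C5 carries one hydrogen, the doubly bonded O7 and an ethoxymethyl group.

As drawn, from left to right, this step is a propargylboration of an aldehyde, in which the far end of the triple bond takes the carbonyl carbon over a ring of six.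

Compare the two sides of the drawing. C4-C5 forms and B1-O7 forms, while C8-B1 breaks. C9-C8 rises to a double bond, C4-C9 drops from a triple to a double bond, and O7-C5 drops to a single bond. The drawing leaves several questions open. Does all of this happen in one go, or does an intermediate stand between the two ends? How far has each bond moved at the saddle point? Which partner gives electrons?

Take the intermediate question now. Along the path the bonds change in one stage. The optimised saddle point has a single imaginary frequency of 266i cm-1, and C4-C5 makes up 85% of the stretching of the three forming and breaking bonds in the imaginary mode.

What does that structure look like? In the calculation it has lengths of 2.19 Å for C4-C5 and 1.55 Å for B1-O7 and 1.73 Å for C8-B1 at the transition state. Partner A has C8-B1 measuring 1.58 Å at the reactant end of the path. The product has C4-C5 measuring 1.51 Å at the product end of the path and B1-O7 measuring 1.35 Å.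

Lengths alone give no common scale for three different bonds, and bond orders offer one. The bond orders are of Wiberg's kind, in the IAO basis and the charges are IAO charges, at B3LYP-D3(BJ)/def2-SVP. C4-C5 stands at 29% of its change in bond order at the transition state, B1-O7 stands at 62% of its change in bond order, and C8-B1 stands at 27% of its change in bond order. Where does the saddle point lie between the two ends? The three forming and breaking bonds have made 39% of their change in bond order on average, and the saddle point is early.

Of the two new bonds, which has come further? At the transition state, C4-C5 is less advanced than B1-O7. And how do the two bonds at boron compare? B1-O7 is further along than C8-B1 at the transition state, and along the path C8-B1 lags behind B1-O7.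

Now the electrons. Partner B has given up 0.12 e of charge at the transition state, and partner A has taken up 0.12 e of charge at the transition state.

That leaves the question a synthetic chemist asks of any step: what does it cost to get over the top, and where does it end? The level is B3LYP-D3(BJ)/def2-TZVP//B3LYP-D3(BJ)/def2-SVP in the gas phase, the energies are given in free energy (harmonic, 1 atm) and a barrier is counted from the complex of the two partners, unless something else is named. The calculation gives a barrier that comes to 15.6 kcal/mol in free energy (harmonic, 1 atm) above the complex of the two partners at B3LYP-D3(BJ)/def2-TZVP//B3LYP-D3(BJ)/def2-SVP in the gas phase. The computed path ends with a reaction energy that comes to -30.4 kcal/mol in free energy (harmonic, 1 atm) between the minima at the two ends of the path at B3LYP-D3(BJ)/def2-TZVP//B3LYP-D3(BJ)/def2-SVP in the gas phase.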